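Take a look at the reaction as drawn, with its labelled atoms: `C[Si](C)(C)C/[CH:7]=[CH:5]/[CH2:9][O:8][C:4]#[N:2]>>C[Si](C)(C)C[C@@H:7]([CH:5]=[CH2:9])[N:2]=[C:4]=[O:8]`. What sits on the reacting atoms of the reactant? At one end of the chain you find the cyanate group: O8 carries C4, and C4 is triple-bonded to N2, which bears nothing else. On its other side, O8 is attached to C9, a methylene carbon with two hydrogens. C9 is joined to C5, and C5 is double-bonded to C7, with the chain drawn trans across that double bond. C5 and C7 each carry one hydrogen. What else stands on C7? A methylene group, and this methylene group bears a silicon atom with three methyl groups. The step drawn here, read from left to right, is a [3,3]-sigmatropic rearrangement of an allylic cyanate or thiocyanate to an isocyanate or isothiocyanate.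

Which bonds change, then? Start with the two that appear or disappear as drawn: N2-C7 forms and O8-C9 breaks. Now the four whose order changes. C4-O8 rises to a double bond, and so does C9-C5. C5-C7 drops to a single bond. N2-C4, a triple bond in the reactant, is a double bond in the product. At the saddle point, the reacting atoms N2, C4, O8, C9, C5 and C7 form a ring of six atoms. And the silicon atom with its methyl groups? None of its bonds is on the list of changes.

What is new in the product? It holds an isocyanate group and a vinyl group with a terminal methylene end, C9. Both stand on C7, which also bears its hydrogen and the silicon-bearing methylene group. With four different groups, C7 is a stereocentre, drawn here as one enantiomer.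

B3LYP-D3(BJ)/def2-SVP, gas phase, for energies, geometries and harmonic frequencies alike; in this class one molecule passes through the saddle point, and both barriers count from the reactant at its lowest located minimum. The energy that vibrations keep at absolute zero, the zero-point energy, differs between starting point and saddle point: that difference is added. In electronic energy 14.6 kcal/mol, with zero-point energy 13.2 kcal/mol: this reaction's correction comes to -1.4 kcal/mol. In the 168 reactions counted for this class the median correction is -0.9 kcal/mol, four in five from -1.4 kcal/mol to -0.6 kcal/mol. For a further reaction of the class: its electronic barrier less 0.9 kcal/mol, margin 0.5 kcal/mol: enough in at least four of five counted reactions. For this reaction the median correction gives 13.7 kcal/mol, the computed barrier 13.2 kcal/mol: a gap of 0.5 kcal/mol, inside the margin.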